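In `N([C@@H](C(NCCCC(=O)OC)=O)CC(=O)O)C(c1ccc(-[c:10]2[n:7][n:4][c:1]([n:2][n:3]2)C)cc1)=O.[CH:11](OC)=[CH2:8]>>C(=O)(N[C@H](CC(O)=O)C(NCCCC(=O)OC)=O)c1ccc([C@@:10]23[CH2:8][C@H:11](OC)[C@:1]([N:4]=[N:7]3)([N:2]=[N:3]2)C)cc1`, the tetrazine ring of the substrate carries an aryl group on C10 and a methyl group on C1, while the methyl vinyl ether carries a methoxy group on C11 and two hydrogens on C8. Around the ring, N7 and N4 lie on one path between C10 and C1, and N3 and N2 lie on the other. The new bonds C10-C8 and C1-C11 form. C8-C11 drops to a single bond. N7-N4 becomes double, and so does N2-N3. The drawing shows a cycloaddition of an alkene to a tetrazine, as far as the bicycle that still holds nitrogen.

The forecaster was given the structures, the bonds that change, the method and the questions, but no number. The forecaster reasoned that the methoxy group would push electron density onto C8 and make that carbon the nucleophilic end of the alkene. The forecaster judged C10 the more electrophilic ring position because the aryl ring should be mildly withdrawing and the methyl group on C1 should donate electrons, but this was probably a mistake, since a π acceptor on C10 would make the far carbon, C1, the more electrophilic one. The forecaster thought that C11 would develop some oxocarbenium character. The forecaster expected C10-C8 to be the shorter forming bond at the transition state and C1-C11 to remain much longer. For the barrier, the forecaster reasoned that the distortion of both partners would cost energy and that the favorable orbital match would offset part of that cost. The forecaster assumed that the methyl and aryl substituents would not be strongly activating. Behind both energies and geometries stands a neural network potential named OrbMol v2. The potential approximates ωB97M-V/def2-TZVPD. Geometries and energies both carry a correction from a small network taught on like steps at the potential's target DFT level.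

How far apart are the reacting carbons at the transition state? In the calculation the two forming bonds measure 2.00 Å for C10-C8 and 2.20 Å for C1-C11 in the transition state. The forecast of 2.07 Å for C10-C8 lay 0.07 Å too long. The forecast of 2.42 Å for C1-C11 lay 0.22 Å too long.

The lengths leave open how the bonding is shared out. GFN2-xTB supplied the Wiberg bond orders and the charges. The forming bonds show C10-C8 with a bond order of 0.41 at the transition state and C1-C11 with a bond order of 0.25. The alkene bond appears as C8-C11 with a bond order of 1.43. The nitrogen pairs of the ring stand at N7-N4 with a bond order of 1.54 and N2-N3 with a bond order of 1.56. Around the aryl-bearing carbon the ring bonds stand at C10-N7 with a bond order of 1.19 and C10-N3 with a bond order of 1.17. Around the methyl-bearing carbon the values are N4-C1 with a bond order of 1.24 and C1-N2 with a bond order of 1.24.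

Which partner gives electrons? The methyl vinyl ether has given up electron density at the saddle point, and the substrate has taken up electron density at the saddle point. In the product the two new bonds show C10-C8 of length 1.55 Å at the product end and C1-C11 measuring 1.56 Å at the product end.

How large is the barrier? The zero is the partners' complex, in gas-phase electronic energy. For this step the calculation arrives at a barrier of 22.4 kcal/mol. The blind forecast of 16.0 kcal/mol for the barrier lay 6.4 kcal/mol too low. The step as a whole comes out with a -9.9 kcal/mol reaction energy between the minima at either end. The barrier counts from a single arrangement and conformer of the partners, and a lower one is not ruled out.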